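`O=[C:3]=[C:8](Cl)Cl.CC(C)O[C:5]#[C:6]C(F)(F)F`

Right, one step at a time. One position varies here: the group on C5. Five groups stand there in turn: isopropoxy, propyl, cyclobutyl, ethyl and isobutyl. I draw the isopropoxy case in full: `O=[C:3]=[C:8](Cl)Cl.CC(C)O[C:5]#[C:6]C(F)(F)F>>CC(C)O[C:5]1=[C:6](C(F)(F)F)[C:8](Cl)(Cl)[C:3]1=O`.

I read the shared part off that drawing. The first partner is `O=[C:3]=[C:8](Cl)Cl`. C3 is its carbonyl carbon, and C8 carries its two chlorines. C5 and C6 are the alkyne carbons of the second partner, and C6 bears the trifluoromethyl group. Two bonds form: C8-C6 and C3-C5. C8-C3 drops to a single bond. C5-C6 is triple in the second partner and double in the product. The product `CC(C)OC1=C(C(F)(F)F)C(Cl)(Cl)C1=O` holds a four-membered ring of carbons. Every member ends in that kind of ring, for instance `O=C1C(C2CCC2)=C(C(F)(F)F)C1(Cl)Cl`.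

Now the difference. C5 is the atom that takes the new bond to C3, and the varied group hangs on that same atom. I sort the groups by the atom that touches C5. Isopropoxy, in `CC(C)O[C:5]#[C:6]C(F)(F)F`, joins through oxygen. It stands alone. The other four join through carbon: `CCC[C:5]#[C:6]C(F)(F)F`, `FC(F)(F)[C:6]#[C:5]C1CCC1`, `CC[C:5]#[C:6]C(F)(F)F` and `CC(C)C[C:5]#[C:6]C(F)(F)F`. Propyl, ethyl and isobutyl each put a methylene on C5. Cyclobutyl puts a ring carbon there, bonded to two other ring carbons. Isobutyl has its branch on the second carbon out from C5. Propyl and ethyl are straight chains.

So I have my questions. How high is the barrier in each member? Does oxygen on C5 change it? And which other quantity moves from member to member? I take them one at a time.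

Unless something else is named, barriers are counted from the complex of the two partners and given in electronic energy, in the gas phase, at ωB97M-V/def2-TZVP//B3LYP-D3(BJ)/def2-SVP.

I begin with oxygen against a straight chain. The barrier in electronic energy above the complex of the two partners at ωB97M-V/def2-TZVP//B3LYP-D3(BJ)/def2-SVP in the gas phase for the isopropoxy member, 27.4 kcal/mol, and that for the propyl member, 27.3 kcal/mol, are about the same. Now two of the groups with a methylene on C5. The barrier in electronic energy above the complex of the two partners at ωB97M-V/def2-TZVP//B3LYP-D3(BJ)/def2-SVP in the gas phase for the ethyl member, 26.4 kcal/mol, is lower than that for the isobutyl member, 27.5 kcal/mol. One group is still open, the one with a ring carbon on C5. The calculation assigns it a 27.3 kcal/mol barrier in electronic energy above the complex of the two partners at ωB97M-V/def2-TZVP//B3LYP-D3(BJ)/def2-SVP in the gas phase for the cyclobutyl member. Across the five I write down a range of 1.1 kcal/mol between the lowest and the highest value of the barrier in electronic energy above the complex of the two partners at ωB97M-V/def2-TZVP//B3LYP-D3(BJ)/def2-SVP in the gas phase in the series.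

Next quantity: the reaction energy. With oxygen on C5, the calculation arrives at a reaction energy of -54.9 kcal/mol in electronic energy between the minima at the two ends of the path at ωB97M-V/def2-TZVP//B3LYP-D3(BJ)/def2-SVP in the gas phase for the isopropoxy member. Next comes a reaction energy of -50.4 kcal/mol in electronic energy between the minima at the two ends of the path at ωB97M-V/def2-TZVP//B3LYP-D3(BJ)/def2-SVP in the gas phase for the propyl member. Then I note a reaction energy of -50.8 kcal/mol in electronic energy between the minima at the two ends of the path at ωB97M-V/def2-TZVP//B3LYP-D3(BJ)/def2-SVP in the gas phase for the cyclobutyl member. The fourth entry is a reaction energy of -51.1 kcal/mol in electronic energy between the minima at the two ends of the path at ωB97M-V/def2-TZVP//B3LYP-D3(BJ)/def2-SVP in the gas phase for the ethyl member. The fifth is a reaction energy of -51.7 kcal/mol in electronic energy between the minima at the two ends of the path at ωB97M-V/def2-TZVP//B3LYP-D3(BJ)/def2-SVP in the gas phase for the isobutyl member.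

I turn to the geometry of the saddle point. How long are the two forming bonds there? The optimised structure with oxygen on C5 has C8-C6 at 2.86 Å and C3-C5 at 1.83 Å at the transition state of the isopropoxy member. The propyl case carries C8-C6 at 2.77 Å and C3-C5 at 1.76 Å at the transition state of the propyl member, and the cyclobutyl case carries C8-C6 at 2.76 Å and C3-C5 at 1.72 Å at the transition state of the cyclobutyl member. The ethyl case carries C8-C6 at 2.77 Å and C3-C5 at 1.75 Å at the transition state of the ethyl member, and the isobutyl case carries C8-C6 at 2.80 Å and C3-C5 at 1.76 Å at the transition state of the isobutyl member.

Lengths alone are one view of it. I want bond orders too. Bond orders are Wiberg bond orders in the IAO basis, at B3LYP-D3(BJ)/def2-SVP.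

Which of the two new bonds has come further? I check the two groups that differ most plainly as drawn, oxygen and the ring carbon. C3-C5 is further along than C8-C6 at the transition state of the isopropoxy member. Likewise, C3-C5 is further along than C8-C6 at the transition state of the cyclobutyl member.

How much of the change has happened on average? I go through the members in turn. The two forming bonds have made 28% of their change in bond order on average at the transition state of the isopropoxy member. The two forming bonds have made 32% of their change in bond order on average at the transition state of the propyl member. The two forming bonds have made 35% of their change in bond order on average at the transition state of the cyclobutyl member. The two forming bonds have made 33% of their change in bond order on average at the transition state of the ethyl member. The two forming bonds have made 33% of their change in bond order on average at the transition state of the isobutyl member.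

How evenly do the two bonds change? I read a synchronicity of 0.38 at the transition state of the isopropoxy member, a synchronicity of 0.41 at the transition state of the propyl member and a synchronicity of 0.42 at the transition state of the cyclobutyl member. Then I add a synchronicity of 0.41 at the transition state of the ethyl member and a synchronicity of 0.40 at the transition state of the isobutyl member.

One question remains. Where on the path does the saddle point lie? The transition state is early in all five members.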